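At the reactant end of the path, before any bond has started to change, the whole step as drawn is `[CH2:6]=[N+:5]=[N-:3].Fc1c(F)c(F)c([C:8]#[CH:1])c(F)c1F>>Fc1c(F)c(F)c([C:8]2=[CH:1][N:3]=[N:5][CH2:6]2)c(F)c1F`. The step drawn here, read from left to right, is a 1,3-dipolar cycloaddition of a diazo compound to an alkyne.

The left-hand side holds two molecules, and I start with what each one carries. One is diazomethane, `[CH2:6]=[N+:5]=[N-:3]`, a chain of three atoms: C6, N5 and N3. C6 is a methylene carbon bearing two hydrogens. N5, in the middle of the chain, carries the formal plus charge. N3, at the outer end, carries the formal minus charge and bears no substituent. The other molecule is a terminal alkyne, `Fc1c(F)c(F)c([C:8]#[CH:1])c(F)c1F`. C1 is the alkyne carbon with a hydrogen on it. C8 is the alkyne carbon attached to a benzene ring, and that ring has a fluorine on each of its other five carbons, so both ring positions next to the carbon attached to C8 bear fluorine. That is all there is at the reacting atoms: hydrogens on C6 and C1, the fluorinated ring on C8, and nothing on either nitrogen.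

Now across the arrow. Two bonds form, and each joins one partner to the other. C6-C8 forms, which puts the carbon end of the diazo compound on the alkyne carbon that bears the ring. N3-C1 forms, which puts the outer nitrogen on the alkyne carbon that bears the hydrogen. Inside the partners, C6-N5 drops to a single bond. C8-C1 is a triple bond in the alkyne and a double bond in the product. N5-N3 is drawn as a double bond on both sides of the arrow.

The product is `Fc1c(F)c(F)c([C:8]2=[CH:1][N:3]=[N:5][CH2:6]2)c(F)c1F`, and every atom of both partners ends up in it. Its new ring has five atoms: C8, C1, N3, N5 and C6. C6 is still a methylene carbon, now sitting between N5 and C8. C1 still holds its hydrogen, C8 still holds the fluorinated ring, and the formal charges of the diazo compound are gone from the drawing.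

The calculation followed the path from the saddle point down to both ends. At the saddle point itself, the reacting atoms form a ring of five atoms.

Counted from the complex of the two partners, the energies are electronic, at B3LYP-D3(BJ)/def2-SVP in the gas phase; how far a bond has come is measured by the share made of its change in Wiberg bond order from end to end of the path. 17.2 kcal/mol is the barrier, -52.1 kcal/mol the reaction energy. The saddle point in numbers: C6-C8 2.26 Å (bond order 0.30) and N3-C1 2.28 Å (bond order 0.28). 26%: so far, on the mean, the two forming bonds have come at the saddle point; over 277 steps of the class, computed alike, the median is 26%, and the middle eight tenths run from 23% to 29%: this step lies inside that span. Halved at the median of their reaction energies, -44.4 kcal/mol, these steps show a median of 25% at the saddle points of the more downhill half and of 28% in the other half: in this class the bonds have come less far at the saddle points of the more downhill steps; this step is of the more downhill half. Its class beside two others computed alike, in the order of their median reaction energies; each gives that median and the median of how far the bonds have come at the saddle points: this step's own class, 277 steps: -44.4 kcal/mol, 26%; 227 steps of the kind a 1,3-dipolar cycloaddition of an azimine to an alkene: -29.2 kcal/mol, 38%; 36 steps of the kind a [2+2] cycloreversion of a beta-lactam to an alkene and an isocyanate: +13.8 kcal/mol, 66%. Within 3 points of the median of this step's class: there lie eight of ten or more of its steps, and so much a next step of the class has to allow for; less far the more downhill that next step is.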